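The starting molecule is `C=CCSC(=C)CC(=O)OC`, written with labels on the reacting atoms as `COC(=O)C[C:7]([S:3][CH2:8][CH:5]=[CH2:4])=[CH2:2]`. Sulfur S3 sits between two carbon fragments. On one side it is bonded to C7, which carries a double bond to the methylene end C2 and also a methylene group that leads on to the methyl ester. On the other side it is bonded to the methylene carbon C8, which is joined to C5, and C5 is doubly bonded to the methylene end C4.

Which bonds must change to reach `COC(=O)C[C:7](=[S:3])[CH2:2][CH2:4][CH:5]=[CH2:8]`? C2-C4 forms and S3-C8 breaks. In the drawn structures C7-S3 rises to a double bond and C8-C5 rises to a double bond. C2-C7 drops to a single bond, and C5-C4 drops to a single bond. The six reacting atoms C2, C7, S3, C8, C5 and C4 form a ring at the transition state, and its shape is a chair.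

What would one expect from the structures alone? The forecaster reasoned that the ester-bearing methylene on C7 should do little to the ring of reacting atoms. It thought that the bond from sulfur to C8 would be weak, and that sulfur should take up developing charge well. The forecaster judged that the product's carbon-sulfur double bond would give little driving force, so the transition state should be central. Because it thought the bond from sulfur to C8 the weaker one, the forecaster expected S3-C8 to change before C2-C4. It still expected one transition state, no intermediate and a path in one stage. From its idea of the usual range for shifts of this kind the forecaster guessed a value for the barrier.

Two conventions come before the numbers. For the energies, barriers are counted from the minimum at the reactant end of the path; unless something else is named they are given in electronic energy, in the gas phase, at B3LYP-D3(BJ)/def2-SVP. For the bonds, by bond order is meant the Wiberg bond order in the IAO basis.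

Where do the two ends C2 and C4 stand on the way up, and what holds C8 to sulfur there? In the calculation, 24% into the stretch of the path in which the bonds change, the electronic energy at B3LYP-D3(BJ)/def2-SVP in the gas phase stands at 12.2 kcal/mol above the minimum at the reactant end of the path; C2-C4 is 2.42 Å long (bond order 0.16), S3-C8 is 2.16 Å long (0.71).

How high is the top? The climb along this path ends at a barrier in electronic energy above the minimum at the reactant end of the path at B3LYP-D3(BJ)/def2-SVP in the gas phase that comes to 16.7 kcal/mol. On the same geometries the second level gives a barrier in electronic energy above the minimum at the reactant end of the path at ωB97M-V/def2-TZVP//B3LYP-D3(BJ)/def2-SVP in the gas phase that comes to 24.0 kcal/mol. As to the height, the blind forecast of 27.0 kcal/mol for the barrier in electronic energy above the minimum at the reactant end of the path at B3LYP-D3(BJ)/def2-SVP in the gas phase came out 10.3 kcal/mol too high.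

Where on the path does that top lie? The transition state lies at 45% of the stretch of the path in which the bonds change. On its position, the blind forecast that the transition state would be central holds: judged by how far the bond changes have come, the transition state is central.

Do the two bonds change one after the other? S3-C8 is half changed at 43% of the stretch of the path in which the bonds change, and C2-C4 is half changed at 50% of that stretch. The sequence: the blind forecast that S3-C8 would change before C2-C4 along the path has the numbers leaning in its favour: they put S3-C8 ahead, though not by enough on every measure for a firm call.

Does the path pause anywhere between the two ends? The forecast that the path would run in one stage holds: the path has a single stage.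

What remains to look at is the product end, with the new carbon-carbon link and the gap between sulfur and C8. There, 97% into the stretch of the path in which the bonds change, the electronic energy at B3LYP-D3(BJ)/def2-SVP in the gas phase stands at 0.9 kcal/mol below the minimum at the reactant end of the path; C2-C4 is 1.59 Å long (bond order 0.92), S3-C8 is 2.91 Å long (0.05).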